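`C/[N+:3]([CH2-:1])=[CH:5]/c1ccc([N+](=O)[O-])cc1.C[C:9]#[C:2]Br`

Question: trace the step drawn below along its path, from the bonds that change to the height of its barrier and the energy of the whole reaction.

Answer: two bonds have to be made, C5-C2 and C1-C9, and none has to be broken. C2-C9 stays a bond in the same step: it is drawn triple in the alkyne and double in the ring, while N3-C5 goes from double to single. The reaction as drawn is `C/[N+:3]([CH2-:1])=[CH:5]/c1ccc([N+](=O)[O-])cc1.C[C:9]#[C:2]Br>>C[N:3]1[CH2:1][C:9](C)=[C:2](Br)[C@@H:5]1c1ccc([N+](=O)[O-])cc1`. The step drawn here, read from left to right, is a 1,3-dipolar cycloaddition of an azomethine ylide to an alkyne.

One partner carries a formal positive charge on N3 and a formal negative charge on C1, a methylene end. N3 also bears a methyl group and is drawn with a double bond to C5, and C5 bears a para-nitrophenyl ring. The other partner has a methyl group on C9 and a bromine atom on C2. C1 and C5 are the two ends of the chain through N3, and C9 and C2 are the two carbons of the alkyne; each new bond joins one end to one carbon. In the drawn product, N3 is bonded to C1 and C5, C1 to C9, C9 to C2 and C2 to C5. The product holds a five-membered ring of one nitrogen and four carbons. That ring keeps the methyl group on C9, the bromine atom on C2 and the nitrophenyl ring on C5, and C5 is a stereocentre as drawn.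

For the numbers, the level is B3LYP-D3(BJ)/def2-SVP in the gas phase, the energies are given in electronic energy and a barrier is counted from the complex of the two partners, unless something else is named. By bond order is meant the Wiberg bond order in the IAO basis, by charge the IAO charge.

The pairs to look at are C5 with C2 and C1 with C9: once 1% of the stretch of the path in which the bonds change lies behind, the electronic energy at B3LYP-D3(BJ)/def2-SVP in the gas phase has come to 6.1 kcal/mol above the complex of the two partners; C5-C2 measures 2.86 Å (bond order 0.05), C1-C9 measures 2.78 Å (0.06).

Where does the transition state lie? 27% of the stretch of the path in which the bonds change lies before the transition state.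

How high is the barrier there? The calculation gives a 9.1 kcal/mol barrier at B3LYP-D3(BJ)/def2-SVP in the gas phase, in electronic energy, above the complex of the two partners. Beside it stands a 10.0 kcal/mol barrier at ωB97M-V/def2-TZVP//B3LYP-D3(BJ)/def2-SVP in the gas phase, in electronic energy, above the complex of the two partners.

How far have the two forming bonds come at the transition state? The two forming bonds have made 19% of their change in bond order at the transition state, on average: by that measure (under 40% early, over 60% late) it is early; where it lies on the way, in per cent of the stretch, is another measure.

The path has a single stage.

Back at C5-C2 and C1-C9, once 99% of the stretch of the path in which the bonds change lies behind, the electronic energy at B3LYP-D3(BJ)/def2-SVP in the gas phase has come to 55.6 kcal/mol below the complex of the two partners; C5-C2 measures 1.62 Å (bond order 0.92), C1-C9 measures 1.55 Å (0.96).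

The path goes on beyond the point at 99% of that stretch: the energy there is still 20.2 kcal/mol above the minimum at the product end of the path. The step has a reaction energy of -75.8 kcal/mol at B3LYP-D3(BJ)/def2-SVP in the gas phase, in electronic energy, between the minima at the two ends of the path.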